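`N[C:2]([C:8](=O)O)=[C:3](N)[NH2:4]`

C8-N4 has to form, C8-C2 has to break and C3-N4 has to break, all in this reaction: `N[C:2]([C:8](=O)O)=[C:3](N)[NH2:4]>>O=[C:8](O)[NH2:4].N[C:2]#[C:3]N`. In this step a carbon-nitrogen bond forms, a carbon-carbon bond breaks, a carbon-nitrogen bond breaks and a carbon-carbon double bond becomes a triple bond; the steps of its class, steps that start from one molecule, taken from a public data set and computed anew, all share this pattern of bonds between the same elements. In the steps of one class the same bonds change and the same ones share an atom; the members have at most 10 non-hydrogen atoms. The starting molecule is a carboxylic acid built on a carbon-carbon double bond, with three amino groups around that double bond. C2 carries the carboxyl group, whose carbon is C8, and one amino group. C3, the other alkene carbon, carries two amino groups, and N4 is the nitrogen of one of them. N4 and C8 share no bond in the reactant; the chain between them runs through C3 and C2. In this step N4 passes from C3 to C8, and C8 parts from C2 in the same step. At the saddle point C2, C3, N4 and C8 are the four atoms of the reacting ring. One molecule gives two. The new C8-N4 bond makes carbamic acid, with an amino group, a carbonyl oxygen and a hydroxyl group on C8. The new triple bond C2-C3 makes diaminoacetylene, in which C2 and C3 each bear one amino group. Geometries from B3LYP-D3(BJ)/def2-SVP; on them electronic energies in the gas phase, barriers from the minimum at the reactant end of the path. This step's barrier reads 83.4 kcal/mol at B3LYP-D3(BJ)/def2-SVP and 81.8 kcal/mol at ωB97M-V/def2-TZVP, a move by -1.6 kcal/mol. In its class, 56 steps computed alike, the same change comes to +0.5 kcal/mol in the median and to between -3.4 kcal/mol and +5.5 kcal/mol in eight of ten: this step lies inside that span. A small median move, +0.5 kcal/mol: the allowance is what to mind; the barrier at ωB97M-V/def2-TZVP of a next step computed alike is estimated by its barrier at B3LYP-D3(BJ)/def2-SVP with the class's median added, give or take 5.0 kcal/mol: it held in eight of ten or more of these steps. If nothing is added, this step's barrier at B3LYP-D3(BJ)/def2-SVP is 1.6 kcal/mol off the one at ωB97M-V/def2-TZVP; adding the median gives 83.9 kcal/mol and leaves 2.1 kcal/mol: within the allowance; here the barrier at B3LYP-D3(BJ)/def2-SVP taken as it is lies nearer than the sum. This step belongs to the 56 steps counted.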